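The forecaster pictured one cyclic array of six atoms on seeing the two structures. The step as drawn is `C[C:3]([O:8][C@H:4](c1cccc(Cl)c1)[CH:6]=[CH2:2])=[CH2:5]>>C[C:3](=[O:8])[CH2:5][CH2:2]/[CH:6]=[CH:4]/c1cccc(Cl)c1`. As drawn, from left to right, this step is a Claisen-type [3,3]-sigmatropic rearrangement of an allyl vinyl or allyl aryl ether, sulfide or amine. In the reactant, O8 bridges C3 and C4. C3 carries a methyl group and stands doubly bonded to C5. C4 carries a phenyl ring with a chlorine in the meta position, and it is also joined to C6, which stands doubly bonded to the terminal carbon C2. The ring of reacting atoms runs C5, C3, O8, C4, C6, C2. Across the step, C5-C2 forms and O8-C4 breaks. C3-O8 rises to a double bond, and C4-C6 rises to a double bond as well. C5-C3 drops to a single bond, and so does C6-C2. The product is an open chain: C3 bears the methyl group and the carbonyl oxygen, C5 and C2 are joined as two methylene carbons, and C6 and C4 form the alkene with the aryl ring on C4.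

The forecaster assumed that this array would be folded as a boat on the path in question. Eclipsing and a poorer alignment of the two pi systems should make a boat path costlier than a chair path for the same molecule. The barrier should then be that of a chair path in a phenyl-bearing system plus this boat penalty. The forecaster reasoned that the aryl ring on C4 would take up positive or radical character as O8-C4 stretched. That should favour a transition state in which bond breaking runs ahead of bond making. A looser, more dissociative geometry would be the result, with O8-C4 clearly elongated and C5-C2 still long. The forecaster argued that the boat fold would add to this looseness. The meta chlorine should temper the help of the aryl ring, though only mildly. The forecaster expected the bonds at the transition state to be balanced between formed and broken, with the oxygen side somewhat ahead. The forecaster concluded that this transition state would be central.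

The optimised geometry comes next. How far has the oxygen side stretched? The calculation starts from an O8-C4 distance of 1.42 Å at the reactant end of the path and arrives at an O8-C4 distance of 1.98 Å at the transition state. The forecast of 2.02 Å for O8-C4 came out 0.04 Å too long, which counts as a hit. The carbon side of the ring has a C5-C2 distance of 2.59 Å. The forecast of 2.30 Å for C5-C2 came out 0.29 Å too short. The new bond in the finished chain has a C5-C2 distance of 1.53 Å at the product end of the path.

How far have the bonds moved in electronic terms? By bond order is meant the Wiberg bond order in the IAO basis, by charge the IAO charge, at B3LYP-D3(BJ)/def2-SVP. For the two bonds that form and break, the saddle point has a C5-C2 bond order of 0.22 at the transition state and an O8-C4 bond order of 0.38. On the way to double bonds stand a C3-O8 bond order of 1.35 and a C4-C6 bond order of 1.30. On the way to single bonds stand a C5-C3 bond order of 1.53 and a C6-C2 bond order of 1.64. C5-C2 has covered 22% of the way to its product bond order, and O8-C4 has covered 59% of the way to its product bond order. The two forming and breaking bonds have made 40% of their change in bond order on average. As to where the saddle point sits on the path, the blind forecast that the transition state would be central holds: this is a central transition state. At the transition state, C5-C2 is less advanced than O8-C4. Along the path the bonds change in one stage.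

What of the charges on the ring atoms? O8 carries -0.34 e on O8 at the reactant end of the path and -0.46 e on O8 at the transition state. C5 has -0.40 e on C5 at the reactant end of the path and -0.34 e on C5 at the transition state. C2 has -0.29 e on C2 at the reactant end of the path and -0.22 e on C2 at the transition state.

How high is the climb over this saddle point? Here the level is ωB97M-V/def2-TZVP//B3LYP-D3(BJ)/def2-SVP in the gas phase, energies are told in electronic energy and a barrier is measured from the minimum at the reactant end of the path, save where something else is named. The transition state computed for this step is a boat. The overall step comes with a reaction energy of -23.0 kcal/mol between the minima at the two ends of the path, in electronic energy at ωB97M-V/def2-TZVP//B3LYP-D3(BJ)/def2-SVP in the gas phase. For the passage itself the calculation gives a 32.7 kcal/mol barrier above the minimum at the reactant end of the path, in electronic energy at ωB97M-V/def2-TZVP//B3LYP-D3(BJ)/def2-SVP in the gas phase. The blind forecast of 30.5 kcal/mol for the barrier in electronic energy above the minimum at the reactant end of the path at ωB97M-V/def2-TZVP//B3LYP-D3(BJ)/def2-SVP in the gas phase came out 2.2 kcal/mol too low.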